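Reading the left side of `COc1ccc([N+:2]([BH3-:8])=[C:9](C)C)cc1>>COc1ccc([N:2]([BH2:8])[CH:9](C)C)cc1` group by group: N2 has three neighbours, namely a phenyl ring with a methoxy group para to the nitrogen, the boron B8, and the carbon C9, to which it is doubly bonded. N2 carries a formal positive charge and B8 a formal negative one. B8 bears three hydrogens, one of them the named H8. C9 bears two methyl groups and no hydrogen. As drawn, from left to right, this step is a hydride shift from boron to carbon in the Lewis adduct of a borane and an imine. The step starts from the Lewis adduct of the borane and the imine, and the B-N bond stays; the saddle point and the path are computed here for that adduct alone, in the gas phase. H8 starts on one neighbour of N2 and ends on the other, and B8 and C9 are the two reacting atoms. The B8-H8 bond breaks and the H8-C9 bond forms. C9-N2 drops to a single bond. What is new on the right side is the H8-C9 bond: C9 now bears the former H8 beside its two methyl groups, an isopropyl group on N2, while B8 is left with two hydrogens. The right side shows no formal charges. Gas phase, electronic energies, barriers from the reactant at its lowest located minimum; the geometries come from B3LYP-D3(BJ)/def2-SVP. At B3LYP/def2-SVP this step's barrier is 26.5 kcal/mol, at B3LYP-D3(BJ)/def2-SVP 26.4 kcal/mol: a move by -0.1 kcal/mol. The moves of 108 steps computed alike in its class have the median 0.0 kcal/mol; between -0.5 kcal/mol and +0.6 kcal/mol fall eight of ten moves: this step lies inside that span. In the median the class hardly moves, by 0.0 kcal/mol: what matters is the allowance; on a next step computed alike the B3LYP/def2-SVP barrier and the class's median together estimate the barrier that B3LYP-D3(BJ)/def2-SVP would give, allowance 0.6 kcal/mol: in the class itself that held for eight of ten or more of the steps. Left as it stands, this step's 26.5 kcal/mol at B3LYP/def2-SVP lies 0.1 kcal/mol from its barrier at B3LYP-D3(BJ)/def2-SVP; counting the median in, the sum is 26.5 kcal/mol, the distance 0.1 kcal/mol: within the allowance. This step is one of the 108 steps counted.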